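`C[C:4]1=[CH:9][CH:2]=[CH:6]C1.C[CH:7]=[O:3]>>C[C@@:4]12C[C@@H:6]([CH:2]=[CH:9]1)[C@@H:7](C)[O:3]2`

`COC(=O)[C:4]1=[CH:9][CH:2]=[CH:6]C1.C[CH:7]=[O:3]>>COC(=O)[C@:4]12C[C@H:6]([CH:2]=[CH:9]1)[C@H:7](C)[O:3]2`

Each of the two reactions drawn here, read from left to right, is a hetero-Diels-Alder reaction of a diene with a heterodienophile.

The single change between the two structures is the group on C4: the methyl member carries a methyl group there, the methoxycarbonyl member a methyl ester joined to the ring through its carbonyl carbon. The rest of the drawing is shared. The diene is a cyclopentadiene ring with double bonds C9-C4 and C6-C2, linked through the single bond C2-C9, and a methylene carbon joins C4 and C6. The partner is acetaldehyde, whose carbonyl carbon C7 bears a methyl group and is double-bonded to O3. In both reactions two bonds form, C6-C7 and C4-O3, and the changed group sits on C4, an atom that gains a bond. C9-C4 drops to a single bond, as do C6-C2 and C7-O3, while C2-C9 rises to a double bond; none of these four breaks. Each product is a bicyclic ether with bridgeheads C4 and C6. Three bridges connect them: the methylene carbon, the alkene unit C9 and C2, and the unit O3 and C7. The varied group stays on C4, bonded to O3, and C7 keeps its methyl group.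

For either member a barrier is the height above the separated molecules; all barriers here are electronic energies in the gas phase; at 1.0 kcal/mol or less a gap counts as too close to call; one set of geometries, from B3LYP-D3(BJ)/def2-SVP, serves both levels.

For the methyl member the barrier at B3LYP/def2-SVP is 22.0 kcal/mol, for the methoxycarbonyl member it is 28.1 kcal/mol; between the two lies a gap of 6.1 kcal/mol, the methyl member being the lower.

At B3LYP-D3(BJ)/def2-SVP one finds a barrier of 15.0 kcal/mol for the methyl member and of 21.0 kcal/mol for the methoxycarbonyl member; between the two lies a gap of 6.0 kcal/mol, the methyl member being the lower.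

Going from B3LYP/def2-SVP to B3LYP-D3(BJ)/def2-SVP, the barrier of the methyl member moves by -7.0 kcal/mol, that of the methoxycarbonyl member by -7.1 kcal/mol; with its sign, as the methoxycarbonyl member's barrier less the methyl member's, the gap reads +6.1 kcal/mol and then +6.0 kcal/mol: a move of 0.1 kcal/mol.

Taking the counted pairs of the class together, 509 pairs of 516 reactions, barriers move by 7.2 kcal/mol in the median, gaps by 0.3 kcal/mol, each taken without its sign; in eight of ten pairs the gap moves by 0.8 kcal/mol at most; among the 349 pairs with a called gap at B3LYP/def2-SVP the order is the same at B3LYP-D3(BJ)/def2-SVP for 322, the other way round for 2 and too close to call for 25; the count takes in this pair too.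

For a further pair of this class, the gap at B3LYP-D3(BJ)/def2-SVP is usually found within 0.8 kcal/mol of the gap at B3LYP/def2-SVP; against a gap's 0.3 kcal/mol, a barrier's own median move is 7.2 kcal/mol: twice as much or more; these numbers leave aside how near either level comes to the truth.

With 0.1 kcal/mol, the move of this pair's gap lies within the allowance of 0.8 kcal/mol; the order of the two holds, with the methyl member the lower at B3LYP/def2-SVP as at B3LYP-D3(BJ)/def2-SVP.

How often such an estimate holds was counted on some computed cases of the class; for further cases it may hold less often.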